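Student: How does `C=[CH:8][C:7](=O)[N:9]=[C:2](N)[NH2:3]` fall apart into `[H]/N=C(\N)N=C=O` and `C=C` in a single step, and what does that cost?

Begin with the bonds. C8-H3 forms, while N3-H3 breaks and C7-C8 breaks. Read them off the labelled reaction, `C=[CH:8][C:7](=O)[N:9]=[C:2](N)[NH2:3]>>[H]/[N:3]=[C:2](\N)[N:9]=[C:7]=O.C=[CH2:8]`. In the reactant, C8 is the inner carbon of the vinyl group and is bonded to the carbonyl carbon C7. C7 is bonded to N9, N9 is doubly bonded to C2, and C2 carries two amino groups, one of which is N3 with the hydrogen H3. So H3, N3, C2, N9, C7 and C8 make a chain of six atoms, and when H3 is handed to C8 the reacting atoms close a ring of six atoms at the transition state. In the products, C8 has left C7 and carries the former H3, which gives ethene, and the carbonyl carbon is left with two double bonds, one to oxygen and one to N9. C7-N9 rises to a double bond, C2-N9 drops to a single bond, and C2-N3 rises to a double bond.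

That leaves open questions. How long are the three forming and breaking bonds at the saddle point? Has one of them changed further than the others? Does the saddle point look like the reactant or like the products? And how high is the barrier?

The energies are electronic energies at B3LYP-D3/TZVP in the gas phase, each side as the set optimised it, each molecule on its own: the energies and the saddle point come from the RGD1 data set, which assigned the saddle point to this reaction with a trained classifier and reports no path followed from it at a DFT level. Ours are the bond orders (Wiberg, IAO basis) and the IAO charges, at B3LYP-D3(BJ)/def2-SVP on the set's geometries.

On the geometry, the optimised saddle point has 1.30 Å for C8-H3 and 1.38 Å for N3-H3 and 1.94 Å for C7-C8 at the transition state. H3 sits between its old partner N3 and its new partner C8. Distances of different kinds of bond are awkward to set side by side, and bond orders serve here. The hydrogen transfer shows C8-H3 with a bond order of 0.50 and N3-H3 with a bond order of 0.37. For the carbon-carbon cleavage the calculation finds C7-C8 with a bond order of 0.44.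

How far has each bond come as a share of its own change? On the two breaking bonds: N3-H3 and C7-C8 are about equally far along at the transition state. On the cleavage and the new bond to hydrogen: at the transition state, C7-C8 and C8-H3 are about equally far along. As an overall measure, the three forming and breaking bonds have made 55% of their change in bond order on average at the transition state, and this is a central transition state. The three bonds of the chain that only shift their order can be asked the same thing. They appear as C2-N3 with a bond order of 1.49 at the transition state, C2-N9 with a bond order of 1.20 and C7-N9 with a bond order of 1.52.

Now the energies. The climb comes out as a barrier of 56.9 kcal/mol above the reactant. Setting the two sides against each other yields a 24.1 kcal/mol reaction energy. For the way back, ethene adding to the other product, there is a 32.8 kcal/mol reverse barrier above the separate products.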